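Let us start by looking at which groups sit on the reacting atoms in `Fc1ccc([C:1]#[N+:4][CH2-:2])cc1.C[C:3]#[C:8]c1ccco1>>C[C:3]1=[C:8](c2ccco2)[CH2:2][N:4]=[C:1]1c1ccc(F)cc1`. In the left-hand partner, C1 carries a benzene ring with a fluorine para to it, and we see C1 drawn triple-bonded to N4, which holds a formal plus charge. N4 is joined to C2, a methylene end that holds a formal minus charge. In the other partner, C3 carries a methyl group and C8 carries a furan ring, joined through the ring carbon next to the oxygen, and C3-C8 is drawn as a triple bond.

The step drawn here, read from left to right, is a 1,3-dipolar cycloaddition of a nitrile ylide to an alkyne.

On the right of the board, C1 is bonded to C3 and C2 is bonded to C8. Two bonds form, then: C1-C3 and C2-C8. We also see C3-C8 drawn there as a double bond, with the methyl group still on C3 and the furan ring still on C8. The fluorinated benzene ring stays on C1, C1 is drawn double-bonded to N4, and C2 now stands between C8 and N4. The product as drawn holds a new five-membered ring, and it keeps the benzene and furan rings.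

Those are the drawn facts. What stays open for us is where the saddle point sits and how high it stands. Two conventions go on the board now. Unless something else is named, an energy here is an electronic energy at B3LYP-D3(BJ)/def2-SVP in the gas phase, and a barrier is counted from the complex of the two partners. Alongside that, the bond orders are of Wiberg's kind, in the IAO basis.

Where does the transition state lie? The transition state lies at 30% of the stretch of the path in which the bonds change. What do C1-C3 and C2-C8 show at that point? At 30% of the stretch of the path in which the bonds change the electronic energy at B3LYP-D3(BJ)/def2-SVP in the gas phase is 13.8 kcal/mol above the complex of the two partners, with C1-C3 at 2.48 Å (bond order 0.21), C2-C8 at 2.49 Å (0.19). How high is the barrier for this step? The calculation assigns a 13.8 kcal/mol barrier in electronic energy above the complex of the two partners at B3LYP-D3(BJ)/def2-SVP in the gas phase, with a 14.7 kcal/mol barrier in electronic energy above the complex of the two partners at ωB97M-V/def2-TZVP//B3LYP-D3(BJ)/def2-SVP in the gas phase beside it.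

How far have the bond changes come at this transition state? Judged by how far the bond changes have come at the transition state, 19% on average (under 40% early, over 60% late), the transition state is early; the per cent of the stretch says where it lies on the way, which is another measure. As for the shape of the path, along the path the bonds change in one stage.

Next we read C1-C3 and C2-C8 again, with the ring in view. At 97% of the stretch of the path in which the bonds change the electronic energy at B3LYP-D3(BJ)/def2-SVP in the gas phase is 51.6 kcal/mol below the complex of the two partners, with C1-C3 at 1.69 Å (bond order 0.98), C2-C8 at 1.54 Å (0.98). At 97% of that stretch the path is not yet at its end: the energy there lies 32.1 kcal/mol above the minimum at the product end of the path. The step comes with a reaction energy in electronic energy between the minima at the two ends of the path at B3LYP-D3(BJ)/def2-SVP in the gas phase that comes to -83.7 kcal/mol.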